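`CCC(=O)[C:5]1=[CH:2][O:1][C:8]1(C)C>>CCC(=O)[C:5]([CH:2]=[O:1])=[C:8](C)C`

`CC(=O)OC[C:5]1=[CH:2][O:1][C:8]1(C)C>>CC(=O)OC[C:5]([CH:2]=[O:1])=[C:8](C)C`

The two reactions drawn here belong to one class: read from left to right, each is a four-electron ring opening of a 2H-oxete.

The single change between the two structures is the group on C5: the propanoyl member carries a propanoyl group there, its ketone carbon bonded directly to C5, whereas the acetoxymethyl member carries an acetoxymethyl group, in which a methylene carbon stands between C5 and the ester oxygen. Everything else in the two reactants is the same. Each reactant is a four-membered ring of one oxygen and three carbons. Around that ring run O1, C2, C5 and C8, with a double bond between C2 and C5; C2 bears one hydrogen and C8 bears two methyl groups. In both reactions one bond breaks, O1-C8, and none forms. O1-C2 rises to a double bond, C2-C5 drops to a single bond, and C5-C8 rises to a double bond. The varied group therefore sits on a reacting atom that neither gains nor loses a neighbour, and C5 is directly bonded to C8, the carbon that parts from O1. Each product is an open-chain aldehyde: C2 and O1 form the aldehyde group on C5, and C5 is double-bonded to C8, which keeps its two methyl groups. The group on C5 stays in place in each product.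

Gaps of 1.0 kcal/mol or less are left uncalled; the kind of energy and the medium stay the same throughout: electronic energy, in the gas phase; both levels use one set of geometries, optimised at B3LYP-D3(BJ)/def2-SVP; a barrier means, for both members, the height above the reactant at its lowest located minimum.

At B3LYP-D3(BJ)/def2-SVP the barrier is 19.7 kcal/mol for the propanoyl member and 22.2 kcal/mol for the acetoxymethyl member; the gap is 2.5 kcal/mol, and the lower barrier is the propanoyl member's.

For the propanoyl member the barrier at ωB97M-V/def2-TZVP is 23.5 kcal/mol, for the acetoxymethyl member it is 25.8 kcal/mol: the propanoyl member has the lower barrier, by 2.3 kcal/mol.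

The change from B3LYP-D3(BJ)/def2-SVP to ωB97M-V/def2-TZVP moves the propanoyl member's barrier by +3.8 kcal/mol and the acetoxymethyl member's by +3.6 kcal/mol; the acetoxymethyl member's barrier less the propanoyl member's makes a gap of +2.5 kcal/mol before the change and of +2.3 kcal/mol after, a move of 0.2 kcal/mol.

Among 368 counted pairs that 264 reactions of the class form, a single barrier moves by a median of 3.5 kcal/mol, the gap of a pair by a median of 0.3 kcal/mol, signs left aside; eight of ten gaps stay within 1.5 kcal/mol; of the 296 pairs whose gap is called at B3LYP-D3(BJ)/def2-SVP, the order at ωB97M-V/def2-TZVP is the same in 279, the reverse in none and too close to call in 17; this pair is among those counted.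

When a further pair of the class is taken up, the gap at ωB97M-V/def2-TZVP is estimated as the gap at B3LYP-D3(BJ)/def2-SVP, plus or minus 1.5 kcal/mol in eight cases of ten; a barrier by itself moves by 3.5 kcal/mol in the median, at least twice as far as a gap (0.3 kcal/mol); the 1.5 kcal/mol comes from the spread of the gaps' moves and says nothing of the error of either level.

This pair's own move of the gap, 0.2 kcal/mol, lies within the 1.5 kcal/mol that covers eight cases of ten; and the order stands: the lower barrier is the propanoyl member's at B3LYP-D3(BJ)/def2-SVP and at ωB97M-V/def2-TZVP.

How often such an estimate holds was counted on some computed cases of the class; for further cases it may hold less often.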